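In `[H]/N=[CH:2]/[N:7](C)/[C:5](O)=[C:1](/C)O>>[H]/N=[CH:2]/[C:1](C)(O)/[C:5](O)=[N:7]\C`, C1 carries a hydroxyl group and a methyl group, and C5 carries a hydroxyl group and N7. N7 carries a methyl group and C2, and C2 carries one hydrogen and a double bond to a nitrogen that has a hydrogen of its own. A class means here the same pattern of bonds that form, break or change their order, between the same elements; its members are steps of two public data sets, computed anew.

What is the reactant? It is one open chain with no formal charge. Its carbon-carbon double bond, C5-C1, has a hydroxyl group on each end. N7 has three carbon neighbours: C2, C5 and the carbon of its methyl group. C2 and C1 are three bonds apart along the chain, through N7 and C5.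

Which bonds change? C1-C2 forms, a new carbon-carbon bond. N7-C2 breaks. N7-C5 rises to a double bond, and C5-C1 drops to a single bond.

Which atoms does this involve? C1, C2, C5 and N7 are the reacting atoms, and at the saddle point they form a ring of four atoms. The two hydroxyl groups, the two methyl groups and the imine double bond stand outside the list of changing bonds. Every hydrogen stays on the atom that carries it in the reactant.

What is new in the product? C1 now bears C2, C5, its methyl group and its hydroxyl group, all by single bonds. The imine unit stands on carbon. C5 bears its hydroxyl group and a double bond to N7, and N7 bears its methyl group.

Counted from the minimum at the reactant end of the path: electronic energies, gas phase, geometries from B3LYP-D3(BJ)/def2-SVP throughout.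

From M06-2X/def2-TZVP to ωB97M-V/def2-TZVP this step's barrier goes from 79.9 kcal/mol to 79.3 kcal/mol: by -0.6 kcal/mol. For that change the class's median is -1.6 kcal/mol over 196 steps computed alike; eight of ten lie between -2.2 kcal/mol and 0.0 kcal/mol; this step lies inside that span. In eight of ten or more of these steps the class's median, added to the barrier at M06-2X/def2-TZVP, gave the barrier at ωB97M-V/def2-TZVP to within 1.6 kcal/mol: on a next step of the class computed alike allow for that much. For this step too the sum came within the allowance: 78.3 kcal/mol, 1.0 kcal/mol from its barrier at ωB97M-V/def2-TZVP; without the median added the miss is 0.6 kcal/mol; this step is itself among the 196 steps counted.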